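`[CH2:3]=[N+:9]=[N-:4].C[C:7](CO)=[CH2:8]>>C[C@:7]1(CO)[N:4]=[N:9][CH2:3][CH2:8]1`

`[CH2:3]=[N+:9]=[N-:4].C[C:7]([N+](=O)[O-])=[CH2:8]>>C[C@@:7]1([N+](=O)[O-])[N:4]=[N:9][CH2:3][CH2:8]1`

The two reactions drawn here belong to one class: read from left to right, each is a 1,3-dipolar cycloaddition of a diazo compound to an alkene.

Both reactions start from the same diazomethane, a chain of the methylene carbon C3, the formally positive central nitrogen N9 and the formally negative terminal nitrogen N4. In both, the alkene has a methylene carbon C8 doubly bonded to C7, and C7 carries a methyl group. Two bonds form in the same step: C3-C8 and N4-C7. C3-N9 drops to a single bond, and C8-C7 drops to a single bond. The one change lies in the second substituent on C7: the hydroxymethyl member has a hydroxymethyl group there, joined through its carbon, and the nitro member has a nitro group, joined through its nitrogen. This group sits directly on C7, an atom that gains the new bond to N4. Each product is a ring of five atoms, C7, N4, N9, C3 and C8, with a double bond between N4 and N9; C7 bears the methyl group and the varied group.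

Every barrier below is an electronic energy in the gas phase; each structure is the one optimised at B3LYP-D3(BJ)/def2-SVP, whatever the level of its energy; for either member a barrier is the height above the separated molecules; a gap is called only where it is larger than 1.0 kcal/mol.

At M06-2X/def2-TZVP, the hydroxymethyl member has a barrier of 18.5 kcal/mol and the nitro member one of 9.6 kcal/mol; between the two lies a gap of 8.9 kcal/mol, the nitro member being the lower.

For the hydroxymethyl member the barrier at ωB97M-V/def2-TZVP is 17.3 kcal/mol, for the nitro member it is 9.4 kcal/mol: the two lie 7.9 kcal/mol apart, and the nitro member has the lower barrier.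

The change from M06-2X/def2-TZVP to ωB97M-V/def2-TZVP moves the hydroxymethyl member's barrier by -1.2 kcal/mol and the nitro member's by -0.2 kcal/mol: the gap (the nitro member's barrier less the hydroxymethyl member's) goes from -8.9 kcal/mol to -7.9 kcal/mol and so moves by 1.0 kcal/mol.

For the 131 pairs counted in this class, which 148 reactions make up, the same change of level moves a barrier by 1.2 kcal/mol in the median and a pair's gap by 0.3 kcal/mol, sizes without sign; eight of ten gaps move by 0.6 kcal/mol or less; counted over the 109 pairs whose gap is called at M06-2X/def2-TZVP: the same order at ωB97M-V/def2-TZVP in 108, the other order in none, too close to call in 1; this pair is one of those counted.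

If a further pair of this class is in question, the gap at ωB97M-V/def2-TZVP is estimated as the gap at M06-2X/def2-TZVP, plus or minus 0.6 kcal/mol in eight cases of ten; the barriers themselves move at least twice as far: 1.2 kcal/mol in the median against 0.3 kcal/mol; how true either level is lies outside these numbers.

This pair's gap moves by 1.0 kcal/mol, beyond the allowance of 0.6 kcal/mol; and the order stands: the lower barrier is the nitro member's at M06-2X/def2-TZVP and at ωB97M-V/def2-TZVP.

How often such an estimate holds was counted on some computed cases of the class; for further cases it may hold less often.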